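Which bonds change between the labelled atoms in `C1COC([C@@H:4]([C:8]#[CH:9])[O:3][CH:1]=[CH2:2])O1>>C1COC([CH:4]=[C:8]=[CH:9][CH2:2][CH:1]=[O:3])O1`, and how high is the barrier of this step?

The reactant is built around C4, a stereocentre drawn with one hydrogen and three other groups. O3 on C4 carries a vinyl group, in which C1 bears one hydrogen and C2 is the terminal methylene. C8 on C4 starts an ethynyl group, and C9 is its terminal carbon, bearing one hydrogen. The remaining group on C4 is a five-membered dioxolane ring of two oxygens and three carbons, attached through the carbon between its two oxygens. As drawn, from left to right, this step is a propargyl Claisen-type [3,3]-sigmatropic rearrangement to an allene.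

The reacting chain runs C2, C1, O3, C4, C8, C9, and its two ends are the atoms that join. At the saddle point these six atoms form a ring. C2-C9 forms as the new bond, and O3-C4 breaks. C1-O3 rises to a double bond, and C2-C1 drops to a single bond. C4-C8 rises to a double bond, and C8-C9 drops from a triple to a double bond.

The product has an aldehyde group, in which C1 bears its hydrogen and the doubly bonded O3. C2 is a methylene between C1 and C9. C4, C8 and C9 make up an allene, with the dioxolane ring and a hydrogen on C4, and C2 and a hydrogen on C9. The dioxolane ring is the same on both sides of the reaction, and C4 carries no stereo mark in the product as drawn.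

Geometries from B3LYP-D3(BJ)/def2-SVP; on them electronic energies in the gas phase, barriers from the reactant at its lowest located minimum. This step's barrier reads 24.9 kcal/mol at B3LYP-D3(BJ)/def2-SVP and 29.2 kcal/mol at ωB97M-V/def2-TZVP, a move by +4.3 kcal/mol. Among the 112 steps of its class computed alike the median move is +4.7 kcal/mol; between +4.0 kcal/mol and +6.5 kcal/mol lie eight of ten: this step lies inside that span. In eight of ten or more of these steps the class's median, added to the barrier at B3LYP-D3(BJ)/def2-SVP, gave the barrier at ωB97M-V/def2-TZVP to within 1.8 kcal/mol: on a next step of the class computed alike allow for that much. On this step itself 24.9 kcal/mol with the median added gives 29.6 kcal/mol, 0.4 kcal/mol from the 29.2 kcal/mol at ωB97M-V/def2-TZVP: within that allowance.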